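Two bonds have to be made in `C[C:9](C)=[S+:1][O-:8].CCCC[C:2]#[CH:6]>>CCCC[C:2]1=[CH:6][C:9](C)(C)[S:1][O:8]1`: C9-C6 and O8-C2. C9 carries two methyl groups and a double bond to S1, which bears a formal positive charge, while O8 bears the formal negative charge. C6 is the terminal alkyne carbon with its hydrogen, and C2 holds the butyl chain. In the drawn product C9-S1 drops to a single bond, C6-C2 is a double bond, and the formal charges are gone. C2, C6, C9, S1 and O8 now make a ring of five atoms.

The step drawn here, read from left to right, is a 1,3-dipolar cycloaddition of a sulfine (a thiocarbonyl oxide) to an alkyne.

I want one number to plan with, but one saddle point can be quoted in several ways. How high is the climb to it? What happens to that number when I change the kind of energy, the method or the medium?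

A number needs its terms, and here they are: the setting, unless another is named: electronic energy, ωB97M-V/def2-TZVP//B3LYP-D3(BJ)/def2-SVP, the gas phase, with a barrier measured from the separated molecules. The calculation finds a barrier that comes to 23.1 kcal/mol in electronic energy above the separated molecules at ωB97M-V/def2-TZVP//B3LYP-D3(BJ)/def2-SVP in the gas phase.

That is the bare electronic figure, and I work along from it. Zero-point energy goes in next, and the saddle point then carries a barrier that comes to 23.9 kcal/mol in electronic energy with zero-point energy above the separated molecules at ωB97M-V/def2-TZVP//B3LYP-D3(BJ)/def2-SVP in the gas phase. The enthalpy of activation is the difference in heat content between the saddle point and the separated molecules. For this step the computed value is a barrier that comes to 23.4 kcal/mol in enthalpy above the separated molecules at ωB97M-V/def2-TZVP//B3LYP-D3(BJ)/def2-SVP in the gas phase. Free energy comes next, with a barrier that comes to 36.6 kcal/mol in free energy (harmonic, 1 atm) above the separated molecules at ωB97M-V/def2-TZVP//B3LYP-D3(BJ)/def2-SVP in the gas phase. The low modes are a separate choice within that figure, and their treatment brings a barrier that comes to 37.5 kcal/mol in free energy (low modes after Grimme, 1 atm) above the separated molecules at ωB97M-V/def2-TZVP//B3LYP-D3(BJ)/def2-SVP in the gas phase. What about the standard state? Changing it gives a barrier that comes to 34.7 kcal/mol in free energy (harmonic, 1 M) above the separated molecules at ωB97M-V/def2-TZVP//B3LYP-D3(BJ)/def2-SVP in the gas phase, and with both choices made the step has a barrier that comes to 35.6 kcal/mol in free energy (low modes after Grimme, 1 M) above the separated molecules at ωB97M-V/def2-TZVP//B3LYP-D3(BJ)/def2-SVP in the gas phase.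

Now I hold the structures still and change the method. One set of structures, the saddle point and the minima on both sides as optimised at B3LYP-D3(BJ)/def2-SVP, gives a barrier in electronic energy above the separated molecules in the gas phase of 13.7 kcal/mol at B3LYP-D3(BJ)/def2-SVP, 12.8 kcal/mol at B3LYP-D3(BJ)/6-31G(d), 20.7 kcal/mol at ωB97X-D/6-311+G(d,p) and 23.1 kcal/mol at ωB97M-V/def2-TZVP. Take the method that made the structures as the base: from B3LYP-D3(BJ)/def2-SVP to B3LYP-D3(BJ)/6-31G(d)//B3LYP-D3(BJ)/def2-SVP the barrier, counted from the separated molecules, moves by 0.9 kcal/mol: the two values count as about the same; both barriers are in electronic energy in the gas phase. On that same base, from B3LYP-D3(BJ)/def2-SVP to ωB97X-D/6-311+G(d,p)//B3LYP-D3(BJ)/def2-SVP the barrier, counted from the separated molecules, rises by 7.0 kcal/mol; both barriers are in electronic energy in the gas phase.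

Solvent comes last. At B3LYP-D3(BJ)/def2-SVP, in electronic energy, a conductor-like polarizable continuum model of acetonitrile in place of the gas phase raises the barrier, counted from the separated molecules, by 3.2 kcal/mol. Next to that, at B3LYP-D3(BJ)/def2-SVP, in electronic energy, the SMD (solvation model based on density) continuum model of acetonitrile in place of the gas phase raises the barrier, counted from the separated molecules, by 2.9 kcal/mol. Switching the medium once more, at B3LYP-D3(BJ)/def2-SVP, in electronic energy, a conductor-like polarizable continuum model of toluene in place of the gas phase raises the barrier, counted from the separated molecules, by 1.8 kcal/mol. The other treatment of that medium is this one: at B3LYP-D3(BJ)/def2-SVP, in electronic energy, the SMD (solvation model based on density) continuum model of toluene in place of the gas phase raises the barrier, counted from the separated molecules, by 1.7 kcal/mol.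

Past the saddle point lies the ring.

The step ends with a reaction energy of -42.7 kcal/mol in electronic energy between the minima at the two ends of the path at ωB97M-V/def2-TZVP//B3LYP-D3(BJ)/def2-SVP in the gas phase.

The calculation also has a reaction energy of -50.3 kcal/mol in electronic energy between the minima at the two ends of the path at B3LYP-D3(BJ)/def2-SVP in the gas phase.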